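`[H]/N=[C:7](/CC[C:4](N)=[O:5])[C:6](C)=O`

Two bonds have to be made, C4-C7 and C6-O5, and one bond, C6-C7, has to be broken. The starting molecule is `[H]/N=[C:7](/CC[C:4](N)=[O:5])[C:6](C)=O`. In it C7 is the imine carbon, C6 is the carbon of the acetyl group attached to C7, and C4 with O5 is the carbonyl group of the amide at the other end of the two methylene groups.

What do these changes build? C4-C7 closes a carbon ring of four atoms in the product `[H]/N=[C:7]1/CC[C:4]1(N)[O:5][C:6](C)=O`. The acetyl group leaves C7 and arrives on O5, so that an acetate ester stands on C4 beside the amino group. C4-O5 drops to a single bond.

How are the reacting atoms arranged at the saddle point? C4, O5, C6 and C7 form a ring of four atoms there.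

On which structures do the energies rest? The saddle point and the minima on both sides of it were optimised at B3LYP-D3(BJ)/def2-SVP, and each other level is a single point on those structures. As for the convention of the energies, the level is B3LYP-D3(BJ)/def2-SVP in the gas phase and the energies are given in electronic energy, unless something else is named; a barrier is counted from the minimum at the reactant end of the path.

How high is the barrier of this acetyl shift, and by how much does the number differ between these levels? The shifts are taken from the level of the geometries.

What does the step to the next level, with its other basis set, do? In the calculation, going from B3LYP-D3(BJ)/def2-SVP to M06-2X/def2-TZVP//B3LYP-D3(BJ)/def2-SVP, in electronic energy in the gas phase, raises the barrier, counted from the minimum at the reactant end of the path, by 1.3 kcal/mol.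

And the remaining level of that basis set? Here going from B3LYP-D3(BJ)/def2-SVP to ωB97M-V/def2-TZVP//B3LYP-D3(BJ)/def2-SVP, in electronic energy in the gas phase, raises the barrier, counted from the minimum at the reactant end of the path, by 1.6 kcal/mol.

Where do the barriers themselves stand? Computed for this one saddle point, the barrier in electronic energy above the minimum at the reactant end of the path in the gas phase, always with the saddle point and the minima on both sides as optimised at B3LYP-D3(BJ)/def2-SVP, comes to 69.7 kcal/mol at B3LYP-D3(BJ)/def2-SVP, 70.7 kcal/mol at B3LYP/def2-SVP, 71.0 kcal/mol at M06-2X/def2-TZVP and 71.3 kcal/mol at ωB97M-V/def2-TZVP.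

What does the step cost between its two end minima? The geometry's own level yields a 25.7 kcal/mol reaction energy in electronic energy between the minima at the two ends of the path at B3LYP-D3(BJ)/def2-SVP in the gas phase. The single points bring a 25.1 kcal/mol reaction energy in electronic energy between the minima at the two ends of the path at B3LYP/def2-SVP//B3LYP-D3(BJ)/def2-SVP in the gas phase. Next comes a 22.0 kcal/mol reaction energy in electronic energy between the minima at the two ends of the path at M06-2X/def2-TZVP//B3LYP-D3(BJ)/def2-SVP in the gas phase. The list of levels ends with a 22.1 kcal/mol reaction energy in electronic energy between the minima at the two ends of the path at ωB97M-V/def2-TZVP//B3LYP-D3(BJ)/def2-SVP in the gas phase.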